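Notes to self. Start at the reactant end of the path, where every bond stands as drawn. The reaction: `C[N:5]([Cl:8])[B-:6]1([CH:1]2OCCO2)OCCO1>>C[N:5]([B:6]1OCCO1)[CH:1]1OCCO1.[Cl-:8]`. As drawn, from left to right, this step is a shift of carbon from boron to nitrogen with loss of chloride.

Read the left side atom by atom. B6 has four neighbours and the formal negative charge: N5, C1 and the two oxygens of a five-membered ring closed by two methylene carbons. C1 is a ring carbon as well, bonded to one hydrogen and sitting between the two oxygens of a second five-membered ring. N5 has three neighbours: a methyl group, B6 and Cl8.

Now the right side. N5 still has the methyl group and B6, and its third neighbour is now C1. B6 has three neighbours, N5 and the two ring oxygens, and no formal charge. Both rings are still there, each five-membered. Cl8 stands alone as chloride and carries the negative charge. Comparing the two sides, C1-N5 forms, C1-B6 breaks and N5-Cl8 breaks.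

Some questions to carry along the path, each taken up where the path reaches it. Conventions come in here. For the numbers, what follows is electronic energy at B3LYP-D3(BJ)/ma-def2-SVP (with p functions on hydrogen) in a conductor-like polarizable continuum model of tetrahydrofuran, with each barrier counted from the minimum at the reactant end of the path, wherever nothing else is named; the geometries were optimised in that medium too. The bond orders are of Wiberg's kind, in the IAO basis and the charges are IAO charges.

Where along the path does the transition state lie? 23% of the stretch of the path in which the bonds change lies before the transition state.

Next look at the three bonds around C1 and N5: C1-N5, C1-B6 and N5-Cl8. 24% into the stretch of the path in which the bonds change, the electronic energy at B3LYP-D3(BJ)/ma-def2-SVP (with p functions on hydrogen) in a conductor-like polarizable continuum model of tetrahydrofuran stands at 8.2 kcal/mol above the minimum at the reactant end of the path; C1-N5 is 2.43 Å long (bond order 0.16), C1-B6 is 1.80 Å long (0.61), N5-Cl8 is 2.35 Å long (0.40).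

Then the height of the climb. The computed climb for this step comes out as an 8.2 kcal/mol barrier in electronic energy above the minimum at the reactant end of the path at B3LYP-D3(BJ)/ma-def2-SVP (with p functions on hydrogen) in a conductor-like polarizable continuum model of tetrahydrofuran. Right beside it stands a 21.0 kcal/mol barrier in electronic energy above the minimum at the reactant end of the path at ωB97M-V/def2-TZVP//B3LYP-D3(BJ)/ma-def2-SVP (with p functions on hydrogen) in a conductor-like polarizable continuum model of tetrahydrofuran.

Is the transition state early or late? Early or late is judged here by the bond orders: on average the three forming and breaking bonds have come 31% of their way at the transition state (early under 40%, late over 60%), which makes it early; the place on the way, in per cent of the stretch, is a second measure.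

Where does N5-Cl8 stand against the other two bonds at the transition state? At the transition state, N5-Cl8 is further along than C1-N5, and at the transition state, N5-Cl8 is further along than C1-B6.

Do the bonds change together or one after the other? Along the path C1-N5 lags behind N5-Cl8, and along the path C1-N5 lags behind C1-B6. Along the path the bonds change in one stage.

At what place on the stretch has each bond made half of its change? N5-Cl8 has made half of its change by 21% of the stretch of the path in which the bonds change, C1-B6 has made half of its change by 37% of that stretch, and C1-N5 has made half of its change by 64% of that stretch.

Now go on along the path and watch C1 and N5, with B6 and Cl8 beside them. 98% into the stretch of the path in which the bonds change, the electronic energy at B3LYP-D3(BJ)/ma-def2-SVP (with p functions on hydrogen) in a conductor-like polarizable continuum model of tetrahydrofuran stands at 46.1 kcal/mol below the minimum at the reactant end of the path; C1-N5 is 1.58 Å long (bond order 0.88), C1-B6 is 2.27 Å long (0.05), N5-Cl8 is 3.28 Å long (0.01). The path goes on beyond the point at 98% of that stretch: the energy there is still 34.9 kcal/mol above the minimum at the product end of the path. The calculation gives a reaction energy of -81.0 kcal/mol in electronic energy between the minima at the two ends of the path at B3LYP-D3(BJ)/ma-def2-SVP (with p functions on hydrogen) in a conductor-like polarizable continuum model of tetrahydrofuran. This step's reaction energy is better taken from ωB97M-V/def2-TZVP, which on the same geometries gives -73.3 kcal/mol.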